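`C[C:2]1(C)[C:7](=O)[O:8][C@@H:5]1c1ccncc1>>C[C:2](C)=[CH:5]c1ccncc1.O=[C:7]=[O:8]`

`C[C:2]1(C)[C:7](=O)[O:8][C@H:5]1c1ccc(Br)cc1>>C[C:2](C)=[CH:5]c1ccc(Br)cc1.O=[C:7]=[O:8]`

As drawn, from left to right, either reaction is a loss of carbon dioxide from a beta-lactone ([2+2] cycloreversion to an alkene).

Both the 4-pyridyl member and the 4-bromophenyl member start from a four-membered lactone ring of one oxygen and three carbons. The ring runs through C2, C7, O8 and C5. C2 carries two methyl groups, C7 is the carbonyl carbon, O8 is the ring oxygen, and C5 carries one hydrogen and an aromatic ring. Two bonds break in the same step, C2-C7 and C5-O8. The C2-C5 bond, single in the reactant, rises to a double bond. The O8-C7 bond rises to a double bond as well. The products of each member are carbon dioxide, which holds C7 and O8, and an alkene with two methyl groups on C2 and the aromatic ring on C5. The one group that differs stands on C5, an atom that loses a bond: a 4-pyridyl group in the 4-pyridyl member, a 4-bromophenyl group in the 4-bromophenyl member. Each is bound to C5 through a ring carbon. The difference itself lies further off from the reacting atoms, at the opposite end of the aromatic ring: a ring nitrogen in one, a carbon bearing bromine in the other.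

The barriers are given at B3LYP-D3(BJ)/def2-SVP, in the gas phase, all of them; two barriers that lie 1.0 kcal/mol or less apart count as too close to call; no structure is optimised anew for the other kind of energy: geometries and harmonic frequencies are those of B3LYP-D3(BJ)/def2-SVP; either member's barrier starts from the reactant at its lowest located minimum; a free energy here means 298.15 K and an ideal gas at 1 atm for every molecule.

In electronic energy, the 4-pyridyl member has a barrier of 39.3 kcal/mol and the 4-bromophenyl member one of 37.0 kcal/mol; the gap is 2.3 kcal/mol, and the lower barrier is the 4-bromophenyl member's.

For the 4-pyridyl member the barrier in free energy is 36.0 kcal/mol, for the 4-bromophenyl member it is 33.4 kcal/mol; the gap is 2.6 kcal/mol, and the lower barrier is the 4-bromophenyl member's.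

Between electronic energy and free energy the two barriers move by -3.3 kcal/mol (the 4-pyridyl member) and -3.6 kcal/mol (the 4-bromophenyl member); with its sign, as the 4-bromophenyl member's barrier less the 4-pyridyl member's, the gap reads -2.3 kcal/mol and then -2.6 kcal/mol: a move of 0.3 kcal/mol.

Over 196 counted pairs, made of 106 reactions of this class, a barrier's move has a median size of 3.1 kcal/mol, a gap's move one of 0.3 kcal/mol, and eight of ten gaps move by no more than 0.7 kcal/mol; counted over the 151 pairs whose gap is called in electronic energy: the same order in free energy in 142, the other order in none, too close to call in 9; this pair is among those counted.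

Should a further pair of this class come up, what the gap is in electronic energy serves as the estimate in free energy, and eight of ten stay within 0.7 kcal/mol of that; a single barrier is another matter: its median move, 3.1 kcal/mol, is at least twice the gap's, 0.3 kcal/mol; what is counted is what the change of the kind of energy does to a pair's gap, not the error of the harmonic treatment.

Worked on this pair: a move of 0.3 kcal/mol, within the allowance of 0.7 kcal/mol; and the order stands: the lower barrier is the 4-bromophenyl member's in electronic energy and in free energy.

How often such an estimate holds was counted on some computed cases of the class; for further cases it may hold less often.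

On the same geometries the more reliable ωB97M-V/def2-TZVP gives electronic barriers of 45.7 kcal/mol for the 4-pyridyl member and 44.1 kcal/mol for the 4-bromophenyl member.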